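What sits on the atoms that are about to react? The first molecule, `C1C[N+:5]([O-:9])=[CH:6]C1`, is a nitrone in a ring of five atoms: N5 carries O9 and is double-bonded to C6, C6 bears one hydrogen, and the remaining ring atoms are three methylene groups. The second molecule, `CN(C)C(=O)C[C:8]#[CH:1]`, is a terminal alkyne: C1 bears a hydrogen, and C8 bears a methylene group that leads on to the dimethylamide group.

Which bonds have to form? One way of joining the two runs `C1C[N+:5]([O-:9])=[CH:6]C1.CN(C)C(=O)C[C:8]#[CH:1]>>CN(C)C(=O)C[C:8]1=[CH:1][O:9][N:5]2CCC[C@H:6]21`. This is the substituted carbon at carbon path: C6-C8 forms, O9-C1 forms, and the product is `CN(C)C(=O)C[C:8]1=[CH:1][O:9][N:5]2CCC[C@@H:6]12`. The rival, the substituted carbon at oxygen path, swaps the partners: C6-C1 forms, O9-C8 forms, and the product is `CN(C)C(=O)C[C:8]1=[CH:1][C@@H:6]2CCC[N:5]2[O:9]1`. In either case C6-N5 drops to a single bond, C1-C8 drops from a triple to a double bond, and the product holds a new ring of five atoms. The fork is thus one question: does C8, the carbon with the arm, meet C6 or O9?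

What could a forecaster say from the structures alone, with no number in hand? The forecaster reasoned that the saturated methylene would insulate the dimethylamide group from the triple bond. It reasoned that C6 would be the tighter spot for the arm, while O9 would have nothing around it. The forecaster argued that the nitrone carbon should bond to the alkyne carbon with the larger orbital coefficient, and that this carbon should be C1. It thought that C8 should tolerate developing positive character better when bonded to O9. The forecaster expected that the path joining C6 to C1 and O9 to C8 would have the lower barrier. It guessed a definite size for the gap as well.

Unless the sentence names something else, read every energy as electronic energy at ωB97M-V/def2-TZVP on geometries from B3LYP-D3(BJ)/def2-SVP in the gas phase and every barrier as measured from the separated molecules. On the order of the two paths, the blind forecast that the substituted carbon at oxygen path would have the lower barrier holds: the barrier in electronic energy above the separated molecules at ωB97M-V/def2-TZVP//B3LYP-D3(BJ)/def2-SVP in the gas phase on the substituted carbon at carbon path, 11.6 kcal/mol, is higher than that on the substituted carbon at oxygen path, 10.4 kcal/mol. As to the size of the separation, the blind forecast of 2.0 kcal/mol for the gap by which the substituted carbon at oxygen path would lie below the other, both barriers taken in electronic energy above the separated molecules at ωB97M-V/def2-TZVP//B3LYP-D3(BJ)/def2-SVP in the gas phase, came out 0.8 kcal/mol too large, which counts as a hit.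

Two barriers leave the saddle points themselves unseen, and those structures are what a sceptic asks for next. One definition comes before any talk of progress: by bond order is meant the Wiberg bond order in the IAO basis, by charge the IAO charge, at B3LYP-D3(BJ)/def2-SVP. In both transition states the reacting atoms form a ring of five atoms. How far apart do the new partners still stand? The optimised structure shows C6-C8 at 2.23 Å and O9-C1 at 2.03 Å at the transition state of the substituted carbon at carbon path. Does one new bond run ahead of the other there? C6-C8 and O9-C1 are about equally far along at the transition state of the substituted carbon at carbon path. On the rival side the optimised structure has C6-C1 at 2.16 Å and O9-C8 at 2.15 Å at the transition state of the substituted carbon at oxygen path. And where on the path do these saddle points stand? The transition state is early in both paths.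

What separates the two saddle points in energy? The barrier in electronic energy above the separated molecules at ωB97M-V/def2-TZVP//B3LYP-D3(BJ)/def2-SVP in the gas phase of the substituted carbon at oxygen path lies 1.2 kcal/mol below that of the substituted carbon at carbon path. The substituted carbon at oxygen path is favoured over the substituted carbon at carbon path, of the paths computed. How does the same pair look at the level used for the geometries? The barrier in electronic energy above the separated molecules at B3LYP-D3(BJ)/def2-SVP in the gas phase on the substituted carbon at carbon path, 5.9 kcal/mol, and that on the substituted carbon at oxygen path, 5.0 kcal/mol, are about the same. And what of the products at the far end of each path? The reaction energy in electronic energy between the separate, relaxed molecules of the two sides at ωB97M-V/def2-TZVP//B3LYP-D3(BJ)/def2-SVP in the gas phase on the substituted carbon at oxygen path, -51.9 kcal/mol, is lower than that on the substituted carbon at carbon path, -50.4 kcal/mol.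

What differs in charge between the saddle points? Start with the nitrone carbon: the charge on C6 at the transition state of the substituted carbon at carbon path, -0.04 e, and that at the transition state of the substituted carbon at oxygen path, -0.03 e, are about the same. Now the oxygen: the charge on O9 at the transition state of the substituted carbon at oxygen path, -0.45 e, is more negative than that at the transition state of the substituted carbon at carbon path, -0.41 e. Does the charge on O9 at the transition state go along with the barrier here?

In this pair the lower barrier in electronic energy above the separated molecules at ωB97M-V/def2-TZVP//B3LYP-D3(BJ)/def2-SVP in the gas phase goes with the more negative charge on O9 at the transition state.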